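The diene `FC(F)(F)[C:1]([CH:8]=[CH2:4])=[CH2:2]` carries a trifluoromethyl group on C1, an internal carbon. C1 is bonded to the methylene end C2 and to C8, and C8 is bonded to the other methylene end, C4. The aldehyde `C1CC1[CH:5]=[O:7]` has a cyclopropyl ring on C5, and O7 is double-bonded to C5. The two molecules can join in two ways, as each end of the diene can meet either end of the carbonyl group. In the meta paths C2-C5 and C4-O7 form, giving `FC(F)(F)[C:1]1=[CH:8][CH2:4][O:7][C@H:5](C2CC2)[CH2:2]1` by the exo path and `FC(F)(F)[C:1]1=[CH:8][CH2:4][O:7][C@@H:5](C2CC2)[CH2:2]1` by the endo path. In the para paths C4-C5 and C2-O7 form, giving `FC(F)(F)[C:1]1=[CH:8][CH2:4][C@H:5](C2CC2)[O:7][CH2:2]1` by the endo path and `FC(F)(F)[C:1]1=[CH:8][CH2:4][C@@H:5](C2CC2)[O:7][CH2:2]1` by the exo path. The products in each pair are mirror images, and the configuration drawn at C5 is arbitrary, as each path gives both enantiomers. Each product holds a ring of six atoms. Whatever the path, C5-O7 drops to a single bond, C1-C8 rises to a double bond, and C2-C1 and C8-C4 drop to single bonds. At each transition state the reacting atoms form a ring of six atoms.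

The forecaster reasoned that the diene terminus attacking C5 would leave the rest of the diene to carry the developing positive charge. The forecaster reasoned that para bonding would leave that charge on C8, C1 and C2, with its ends free of the trifluoromethyl group. The cyclopropyl ring should also stay away from that group in the para paths. Meta bonding should put the charge on C1 itself and should push the cyclopropyl ring against the fluorinated group. The forecaster expected that the meta paths would lie clearly above the para paths. The forecaster judged that the choice between endo and exo would be mainly a matter of room for the cyclopropyl ring. Exo was expected to lie slightly below endo within each regiochemistry. The forecaster expected that exo para would have the lowest barrier, followed by endo para, exo meta and endo meta.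

Barriers are counted from the separated molecules; unless something else is named they are given in electronic energy, in the gas phase, at ωB97M-V/def2-TZVP//B3LYP-D3(BJ)/def2-SVP. The blind forecast that the barriers would rise in the order the exo para path, the endo para path, the exo meta path and the endo meta path does not hold: in rising order of the barrier in electronic energy above the separated molecules at ωB97M-V/def2-TZVP//B3LYP-D3(BJ)/def2-SVP in the gas phase: the endo para path, 26.2 kcal/mol; the endo meta path, 27.3 kcal/mol, and the exo para path, 27.8 kcal/mol, about the same; the exo meta path, 28.9 kcal/mol.

What do the four transition states look like? By bond order is meant the Wiberg bond order in the IAO basis, at B3LYP-D3(BJ)/def2-SVP. The transition state is central in all four paths.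

On the para paths the bonds to watch are C4-C5 and C2-O7. C4-C5 has made 43% of its change in bond order at the transition state of the endo para path, and C2-O7 has made 43% of its change in bond order. At the transition state of the endo para path, C4-C5 and C2-O7 are about equally far along, and the calculation assigns a synchronicity of 0.99 at the transition state of the endo para path. C4-C5 has made 43% of its change in bond order at the transition state of the exo para path, and C2-O7 has made 42% of its change in bond order. C4-C5 and C2-O7 are about equally far along at the transition state of the exo para path, and the optimised structure has a synchronicity of 0.99 at the transition state of the exo para path.

On the meta paths the bonds to watch are C2-C5 and C4-O7. C2-C5 has made 43% of its change in bond order at the transition state of the exo meta path, and C4-O7 has made 38% of its change in bond order. On average the two forming bonds stand at 41% of their change in bond order, and this structure has a synchronicity of 0.94 at the transition state of the exo meta path. C2-C5 has made 46% of its change in bond order at the transition state of the endo meta path, and C4-O7 has made 41% of its change in bond order. On average the two forming bonds stand at 44% of their change in bond order, and this structure shows a synchronicity of 0.94 at the transition state of the endo meta path.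

Now the two endo paths can be set side by side. The endo para path is favoured over the endo meta path, of the paths computed. In the calculation, the barrier in electronic energy above the separated molecules at ωB97M-V/def2-TZVP//B3LYP-D3(BJ)/def2-SVP in the gas phase of the endo meta path lies 1.1 kcal/mol above that of the endo para path. The two exo paths can be measured from the same reference. Here the barrier in electronic energy above the separated molecules at ωB97M-V/def2-TZVP//B3LYP-D3(BJ)/def2-SVP in the gas phase of the exo para path lies 1.6 kcal/mol above that of the endo para path. Likewise, the barrier in electronic energy above the separated molecules at ωB97M-V/def2-TZVP//B3LYP-D3(BJ)/def2-SVP in the gas phase of the exo meta path lies 2.7 kcal/mol above that of the endo para path.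

From the transition states the question passes to the products. Between the two sides of each reaction, in rising order of the reaction energy in electronic energy between the separate, relaxed molecules of the two sides at ωB97M-V/def2-TZVP//B3LYP-D3(BJ)/def2-SVP in the gas phase: the endo meta path, -27.8 kcal/mol, and the exo meta path, -27.8 kcal/mol, and the endo para path, -26.9 kcal/mol, and the exo para path, -26.9 kcal/mol, about the same.

The functional used for the geometries supplies a second set of barriers. This set comprises a barrier on the endo para path of 20.8 kcal/mol in electronic energy above the separated molecules at B3LYP-D3(BJ)/def2-SVP in the gas phase. Beside it stands a barrier on the endo meta path of 21.8 kcal/mol in electronic energy above the separated molecules at B3LYP-D3(BJ)/def2-SVP in the gas phase. Next comes a barrier on the exo para path of 23.4 kcal/mol in electronic energy above the separated molecules at B3LYP-D3(BJ)/def2-SVP in the gas phase. The fourth is a barrier on the exo meta path of 23.6 kcal/mol in electronic energy above the separated molecules at B3LYP-D3(BJ)/def2-SVP in the gas phase.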